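The bonds that have to be made and broken can be read from the labelled equation `[CH3:1][OH:7].N#CC/[N:5]=[CH:9]/c1ccccc1>>[CH2:1]=[O:7].N#CC[NH:5][CH2:9]c1ccccc1`. As drawn, from left to right, this step is an uncatalysed transfer of two hydrogens from an alcohol to an imine. On the alcohol, H1-C1 breaks and O7-H7 breaks. On the imine, H1-C9 forms and H7-N5 forms. The hydrogen H1 thus passes from carbon to carbon, and the hydrogen H7 passes from oxygen to nitrogen. Between the heavy atoms of the alcohol, C1-O7 rises to a double bond. Between the heavy atoms of the imine, C9-N5 drops to a single bond.

The alcohol `[CH3:1][OH:7]` is methanol. Its carbon C1 belongs to a methyl group and carries H1, two further hydrogens and the oxygen O7, and O7 carries H7. No other group stands on either reacting atom of this molecule. The imine `N#CC/[N:5]=[CH:9]/c1ccccc1` has a richer substitution. Its carbon C9 bears a phenyl ring and one hydrogen, and its nitrogen N5 bears a methylene group, which in turn carries a cyano group. The cyano group is therefore separated from N5 by one carbon atom, while the phenyl ring is attached directly to C9.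

On the product side, the alcohol has become formaldehyde, `[CH2:1]=[O:7]`, in which C1 keeps its two further hydrogens and is doubly bonded to O7. The imine has become the secondary amine `N#CC[NH:5][CH2:9]c1ccccc1`. In this amine, N5 carries the former H7 and stays bonded to the cyanomethyl group. The carbon C9 is now a methylene carbon, holding the former H1, its original hydrogen and the phenyl ring. The phenyl ring and the cyano group appear unchanged on both sides of the equation, and every species as drawn is neutral, with no formal charge on any atom.

How far have the four forming and breaking bonds come at the saddle point of this step, and where does that place the step among its class?

Counted from the complex of the two partners, the energies are electronic, at B3LYP-D3(BJ)/def2-SVP in the gas phase; how far a bond has come is measured by the share made of its change in Wiberg bond order from end to end of the path. The barrier comes to 34.5 kcal/mol, the reaction energy to +5.5 kcal/mol. The saddle point has H1-C9 at 1.49 Å (bond order 0.36), H7-N5 at 1.13 Å (bond order 0.62), H1-C1 at 1.29 Å (bond order 0.56) and O7-H7 at 1.38 Å (bond order 0.28). 54%: so far, on the mean, the four forming and breaking bonds have come at the saddle point; over 76 steps of the class, computed alike, the median is 52%, and the middle eight tenths run from 49% to 56%: this step lies inside that span. Halved at the median of their reaction energies, +3.8 kcal/mol, these steps show a median of 50% at the saddle points of the less uphill half and of 54% in the other half: in this class the bonds have come less far at the saddle points of the less uphill steps; this step is of the more uphill half. Taken class by class, 154 classes computed alike: the classes' saddle points lie at a median of 26% in the third with the most downhill median reaction energies (-108.0 kcal/mol to -35.0 kcal/mol), 39% in the middle third, 51% in the third at the uphill end (-10.0 kcal/mol to +38.3 kcal/mol); this step's class, at +3.8 kcal/mol, belongs to the last third; for related steps textbooks know this direction, the more downhill the earlier the saddle point, as the Hammond postulate. Within 4 points of the median of this step's class: there lie eight of ten or more of its steps, and so much a next step of the class has to allow for; less far the less uphill that next step is.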